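`Cl[C:7]#[N+:1][N-:9]c1ccccc1.c1cc([C:8]#[CH:6])co1`

Two bonds have to be made, C7-C8 and N9-C6, and no bond has to break outright, in this reaction: `Cl[C:7]#[N+:1][N-:9]c1ccccc1.c1cc([C:8]#[CH:6])co1>>Cl[c:7]1[n:1][n:9](-c2ccccc2)[cH:6][c:8]1-c1ccoc1`. As drawn, from left to right, this step is a 1,3-dipolar cycloaddition of a nitrile imine to an alkyne. C7 carries the chlorine, N9 the phenyl ring, C8 the furan ring and C6 its hydrogen. C7-N1 and C8-C6 are drawn as triple bonds on the left and stand as ring bonds on the right. Five atoms, C7, N1, N9, C6 and C8, make up the new ring.

How high is the barrier to that ring? A chemist planning this reaction wants one number, but which one? In what kind of energy is it quoted, and counted from where?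

For a start, the level is ωB97M-V/def2-TZVP//B3LYP-D3(BJ)/def2-SVP in the gas phase and the energies are given in electronic energy, unless something else is named; a barrier is counted from the separated molecules. The bare starting figure is a 6.1 kcal/mol barrier at ωB97M-V/def2-TZVP//B3LYP-D3(BJ)/def2-SVP in the gas phase, in electronic energy, above the separated molecules. Zero-point energy brings a 6.4 kcal/mol barrier at ωB97M-V/def2-TZVP//B3LYP-D3(BJ)/def2-SVP in the gas phase, in electronic energy with zero-point energy, above the separated molecules. The enthalpy count shows a 6.4 kcal/mol barrier at ωB97M-V/def2-TZVP//B3LYP-D3(BJ)/def2-SVP in the gas phase, in enthalpy, above the separated molecules. The free energy count stands at an 18.4 kcal/mol barrier at ωB97M-V/def2-TZVP//B3LYP-D3(BJ)/def2-SVP in the gas phase, in free energy (harmonic, 1 atm), above the separated molecules.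

The soft vibrations can be handled another way. The treatment of low modes after Grimme gives each vibration an entropy between that of a harmonic oscillator and that of a free rotor, closer to the rotor the softer the vibration, and leaves zero-point energy and enthalpy harmonic. That treatment gives a 20.0 kcal/mol barrier at ωB97M-V/def2-TZVP//B3LYP-D3(BJ)/def2-SVP in the gas phase, in free energy (low modes after Grimme, 1 atm), above the separated molecules. With the standard state changed, the harmonic free energy comes to a 16.5 kcal/mol barrier at ωB97M-V/def2-TZVP//B3LYP-D3(BJ)/def2-SVP in the gas phase, in free energy (harmonic, 1 M), above the separated molecules. The low-mode treatment at that same standard state gives an 18.1 kcal/mol barrier at ωB97M-V/def2-TZVP//B3LYP-D3(BJ)/def2-SVP in the gas phase, in free energy (low modes after Grimme, 1 M), above the separated molecules.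

Then there is the starting point of the count. The two molecules need not be taken as apart, because the path has a complex of the two partners at its reactant end. From that minimum the climb is a 9.3 kcal/mol barrier at ωB97M-V/def2-TZVP//B3LYP-D3(BJ)/def2-SVP in the gas phase, in electronic energy, above the complex of the two partners. In free energy the same start gives a 12.5 kcal/mol barrier at ωB97M-V/def2-TZVP//B3LYP-D3(BJ)/def2-SVP in the gas phase, in free energy (harmonic, 1 M), above the complex of the two partners. How far apart do the two zeros lie? Counted from the complex of the two partners the barrier in electronic energy at B3LYP-D3(BJ)/def2-SVP in the gas phase is 5.5 kcal/mol higher than counted from the separated molecules. One caution: in a basis of this size each partner borrows the other's basis functions once the two are close, which lowers the complex and the transition state by a few kcal/mol against the separated molecules (basis-set superposition).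

The step leads to the chlorinated ring `Clc1nn(-c2ccccc2)cc1-c1ccoc1`. The geometry level finds a -107.1 kcal/mol reaction energy at B3LYP-D3(BJ)/def2-SVP in the gas phase, in electronic energy, between the minima at the two ends of the path. The energy level finds a -112.6 kcal/mol reaction energy at ωB97M-V/def2-TZVP//B3LYP-D3(BJ)/def2-SVP in the gas phase, in electronic energy, between the minima at the two ends of the path.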